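The bromo member is drawn as `Br[C+]([CH:1]=[CH2:3])[CH:9]=[CH2:7]>>BrC1=[CH:9][CH2:7][CH2:3][CH+:1]1`, and the 3-furyl member as `c1cc([C+]([CH:1]=[CH2:3])[CH:9]=[CH2:7])co1>>c1cc(C2=[CH:9][CH2:7][CH2:3][CH+:1]2)co1`. Each of the two reactions drawn here, read from left to right, is a 4 pi electrocyclic ring closure of a pentadienyl cation. The single change between the two structures is one substituent: a bromine atom in the bromo member, a 3-furyl group in the 3-furyl member. The rest of each reactant is an open chain of five carbons, running C3, C1, an unlabelled carbon, C9, C7. That unlabelled carbon bears the substituent and the formal positive charge, and a carbon-carbon double bond stands on either side of it, between C1 and C3 and between C9 and C7. In both reactions the two chain ends are joined, and C3-C7 is the new bond. No bond breaks outright: C3-C1 drops to a single bond, and so does C9-C7. The substituent stands next to C1 and C9, and its carbon lies two bonds from each of C3 and C7, the atoms of the new bond. The link between the substituent and the chain is neither made nor broken. Each product holds a five-membered ring. In it a double bond joins C9 to the substituent's carbon, and the formal positive charge stands on C1. No lower barrier is named where the two lie within 1.0 kcal/mol; electronic energy and the level B3LYP-D3(BJ)/def2-SVP hold for every barrier here; either member's barrier starts from the reactant at its lowest located minimum; no structure is optimised anew in the solvent model: the geometries are the gas-phase ones. For the bromo member the barrier in the gas phase is 14.1 kcal/mol, for the 3-furyl member it is 16.1 kcal/mol; the gap is 2.0 kcal/mol, and the lower barrier is the bromo member's. The bromo member comes to a barrier of 11.9 kcal/mol in a conductor-like polarizable continuum model of toluene, the 3-furyl member to one of 14.2 kcal/mol; the gap is 2.3 kcal/mol, and the lower barrier is the bromo member's. Set against the gas phase, the conductor-like model of toluene moves the bromo member's barrier by -2.2 kcal/mol and the 3-furyl member's by -1.9 kcal/mol; taken as the 3-furyl member's barrier less the bromo member's, the gap is +2.0 kcal/mol in the gas phase and +2.3 kcal/mol in the conductor-like model of toluene, a move of 0.3 kcal/mol. With 44 pairs of 31 reactions of this class counted, a barrier's move has a median size of 1.4 kcal/mol, a gap's move one of 0.7 kcal/mol, and eight of ten gaps move by no more than 1.1 kcal/mol; where the gap is called in the gas phase, in 39 pairs, the order holds in the conductor-like model of toluene in 37, turns in none and is too close to call in 2; this pair is one of those counted. If a further pair of this class is in question, the gap in the gas phase carries over to the conductor-like model of toluene as it is, within 1.1 kcal/mol in eight cases of ten; the barriers themselves move at least twice as far: 1.4 kcal/mol in the median against 0.7 kcal/mol; none of these numbers says how accurate the continuum model is. Here the gap moves by 0.3 kcal/mol and so lies within the 1.1 kcal/mol that eight of ten keep; the pair's order holds: the bromo member has the lower barrier in the gas phase and in the conductor-like model of toluene.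

How often such an estimate holds was counted on some computed cases of the class; for further cases it may hold less often.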